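`CCC(=O)/[C:2]([CH:8]=[CH2:7])=[CH:10]/[CH:3]=[CH:6]\[CH3:1]>>CCC(=O)[C:2](=[CH:8]/[CH3:7])/[CH:10]=[CH:3]\[CH:6]=[CH2:1]`

`CC(C)(C)O/[C:2]([CH:8]=[CH2:7])=[CH:10]/[CH:3]=[CH:6]\[CH3:1]>>CC(C)(C)O[C:2](=[CH:8]/[CH3:7])/[CH:10]=[CH:3]\[CH:6]=[CH2:1]`

As drawn, from left to right, either reaction is a [1,7]-sigmatropic hydrogen shift.

The single change between the two structures is the group on C2: the propanoyl member carries a propanoyl group there, bonded through its carbonyl carbon, and the tert-butoxy member carries a tert-butoxy group, bonded through its oxygen. The rest of the drawing is common to both. Each molecule is a conjugated triene on a chain of seven carbons, running C7, C8, C2, C10, C3, C6, C1, with double bonds at C8-C7, C10-C2 and C6-C3 and a methyl end at C1. In both reactions H1-C1 breaks and H1-C7 forms. Along the chain, C8-C7, C10-C2 and C6-C3 each drop to a single bond, while C2-C8, C3-C10 and C1-C6 each rise to a double bond. C2 has no bond to H1 on either side of the reaction. It is bonded to C8, and C8 is bonded to C7, the atom that takes up H1; from C1, the atom that gives up H1, C2 stands four bonds along the chain. The products are conjugated trienes on the same seven carbons, with a methyl end at C7, a methylene end at C1 and the group on C2, which is double-bonded to C8.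

Both kinds of energy are computed on one set of geometries, optimised at B3LYP-D3(BJ)/def2-SVP, with the harmonic frequencies from there; for either member a barrier is the height above the reactant at its lowest located minimum; at 1.0 kcal/mol or less a gap counts as too close to call; the barriers are given at B3LYP-D3(BJ)/def2-SVP, in the gas phase, all of them; 298.15 K and 1 atm, ideal gas, are the conditions of the free energies.

In electronic energy the barrier is 19.1 kcal/mol for the propanoyl member and 22.9 kcal/mol for the tert-butoxy member: the two lie 3.8 kcal/mol apart, and the propanoyl member has the lower barrier.

The propanoyl member's barrier stands at 18.8 kcal/mol and the tert-butoxy member's at 22.2 kcal/mol in free energy, a gap of 3.4 kcal/mol with the propanoyl member as the lower.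

From electronic energy to free energy the propanoyl member's barrier moves by -0.3 kcal/mol and the tert-butoxy member's by -0.7 kcal/mol; the tert-butoxy member's barrier less the propanoyl member's makes a gap of +3.8 kcal/mol before the change and of +3.4 kcal/mol after, a move of 0.4 kcal/mol.

Among 164 counted pairs that 66 reactions of the class form, the sizes of the moves have these medians: 0.7 kcal/mol for a barrier, 0.3 kcal/mol for a gap; for eight of ten gaps the move is 0.7 kcal/mol or less; among the 102 pairs with a called gap in electronic energy the order is the same in free energy for 79, the other way round for none and too close to call for 23; this pair is one of those counted.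

As for a further pair of this class, the gap in free energy is usually found within 0.7 kcal/mol of the gap in electronic energy; a barrier by itself moves by 0.7 kcal/mol in the median, at least twice as far as a gap (0.3 kcal/mol); what is counted is what the change of the kind of energy does to a pair's gap, not the error of the harmonic treatment.

For this pair the gap's move is 0.4 kcal/mol: within the 0.7 kcal/mol that covers eight cases of ten; and the order stands: the lower barrier is the propanoyl member's in electronic energy and in free energy.

How often such an estimate holds was counted on some computed cases of the class; for further cases it may hold less often.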